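Start with what you can read off the structures, the groups on and next to the reacting atoms: `CCOC(=O)[N-:4]/[N+:8](C)=[N:9]/C.FC(F)(F)[C:5]#[CH:3]>>CCOC(=O)[N:4]1[N:8](C)[N:9](C)[CH:3]=[C:5]1C(F)(F)F`.

As drawn, from left to right, this step is a 1,3-dipolar cycloaddition of an azimine to an alkyne.

What does the azimine carry? It is an open chain of three nitrogens, N4, N8 and N9. N4 bears the formal negative charge and an ethoxycarbonyl group, whose carbonyl carbon is bonded directly to it. N8, in the middle of the chain, bears the formal positive charge and a methyl group. N9, at the other end, carries a second methyl group and is joined to N8 by a double bond.

And the alkyne? Its triple bond lies between C3 and C5. C3 is the terminal carbon and bears one hydrogen. C5 bears the trifluoromethyl group, three fluorines on one carbon.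

Which atoms must meet? The two ends of the nitrogen chain meet the two alkyne carbons, and the labels tell you which end goes to which carbon. N9-C3 forms, and N4-C5 forms. That pairing joins the nitrogen with the methyl group to the carbon with the hydrogen, and the nitrogen with the ethoxycarbonyl group to the carbon with the trifluoromethyl group. N9-N8 drops to a single bond. C3-C5, a triple bond in the alkyne, is a double bond in the product. Does anything leave? Nothing does: every atom of both molecules is in the product. At the saddle point, N4, N8, N9, C3 and C5 form a ring of five atoms.

What is new in the product? You now have a ring of five members, three nitrogens in a row and two carbons, with a double bond between C3 and C5. C3 bears its hydrogen, C5 its trifluoromethyl group, N4 its ethoxycarbonyl group, and N8 and N9 a methyl group each, and the formal charges of the azimine are gone.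

B3LYP-D3(BJ)/def2-SVP for energies, geometries and harmonic frequencies alike, ideal gases at 298.15 K and 1 atm each; in this class two molecules meet at the saddle point, and barriers count from the separated molecules.

The Gibbs free energy of activation is the electronic barrier plus the changes in zero-point energy and thermal enthalpy, plus the entropy term, which is minus the temperature times the change in entropy.

This reaction's barrier: 2.0 kcal/mol in electronic energy, 16.0 kcal/mol in free energy; the correction is +14.0 kcal/mol.

Two molecules become one unit at the saddle point, so free motion turns into vibration: the entropy term alone comes to +13.4 kcal/mol.

Over 338 counted reactions of the class: a median of +13.7 kcal/mol, +12.1 kcal/mol to +14.7 kcal/mol for four in five; here it lies inside that range.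

What to try on a further reaction of the class: add 13.7 kcal/mol, allow a margin of 1.6 kcal/mol; at least four cases in five stayed inside that.

2.0 kcal/mol plus 13.7 kcal/mol makes 15.7 kcal/mol; computed: 16.0 kcal/mol; the gap, 0.3 kcal/mol, lies inside the margin.

How often such an estimate holds was counted on some computed cases of the class; for further cases it may hold less often.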